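Start with the bonds that have to be made, and read them off the drawing in front of you: `[N-:6]=[N+:4]=[O:5].N#CC[C:3]1=[CH:2]CCCC1>>N#CC[C@:3]12CCCC[C@H:2]1[O:5][N:4]=[N:6]2`. O5-C2 and N6-C3 are the two new bonds. Now look at what else differs between the two sides. C2-C3 drops to a single bond. O5-N4 drops to a single bond as well. N6-N4 is drawn double on both sides, and you can check that in the drawing yourself.

Take the partners one at a time. `[N-:6]=[N+:4]=[O:5]` is a chain of three atoms: O5 is bonded to N4, and N4 is bonded to N6, with a formal positive charge on N4 and a formal negative charge on N6. `N#CC[C:3]1=[CH:2]CCCC1` is a six-membered ring with its double bond between C2 and C3. C3 carries a methylene group that bears the cyano group, and C2 carries one hydrogen.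

Now join the ends of the chain to the ring carbons, O5 to C2 and N6 to C3, and you arrive at `N#CC[C@:3]12CCCC[C@H:2]1[O:5][N:4]=[N:6]2`. Its two rings, one of five atoms and one of six, share an edge. Both formal charges are gone from that drawing. The cyano group and the four ring methylene groups are drawn alike on both sides, and you can leave them aside. In the product, C3 is bonded to N6, C2, a ring methylene and the side-chain methylene, while C2 is bonded to O5, C3, a ring methylene and its hydrogen.

As drawn, from left to right, this step is a 1,3-dipolar cycloaddition of nitrous oxide to an alkene. At the transition state the reacting atoms form a ring of five atoms.

You need two conventions for the numbers, and here is the one for energies: unless something else is named, barriers are counted from the complex of the two partners and given in electronic energy, in the gas phase, at B3LYP-D3(BJ)/def2-SVP. The other is for bonds: bond orders are Wiberg bond orders in the IAO basis. The path has a single stage.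

Put your eye on O5-C2 and N6-C3: once 2% of the stretch of the path in which the bonds change lies behind, the electronic energy at B3LYP-D3(BJ)/def2-SVP in the gas phase has come to 16.6 kcal/mol above the complex of the two partners; O5-C2 measures 2.46 Å (bond order 0.05), N6-C3 measures 2.43 Å (0.06).

Where does the transition state lie? The transition state lies at 45% of the stretch of the path in which the bonds change.

How far have the bond changes come there? Judged by how far the bond changes have come at the transition state, 41% on average (under 40% early, over 60% late), the transition state is central; the per cent of the stretch says where it lies on the way, which is another measure.

And how high is the barrier? You are looking at a barrier that comes to 29.3 kcal/mol above the complex of the two partners, in electronic energy at B3LYP-D3(BJ)/def2-SVP in the gas phase. Beside it stands a barrier that comes to 33.4 kcal/mol above the complex of the two partners, in electronic energy at ωB97M-V/def2-TZVP//B3LYP-D3(BJ)/def2-SVP in the gas phase.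

Back on the path, look again at O5-C2 and N6-C3: once 45% of the stretch of the path in which the bonds change lies behind, the electronic energy at B3LYP-D3(BJ)/def2-SVP in the gas phase has come to 29.3 kcal/mol above the complex of the two partners; O5-C2 measures 2.11 Å (bond order 0.33), N6-C3 measures 2.00 Å (0.43).

From the point at 45% of that stretch the energy has 31.8 kcal/mol yet to fall to the minimum at the product end of the path. The calculation gives a -2.5 kcal/mol reaction energy between the minima at the two ends of the path, in electronic energy at B3LYP-D3(BJ)/def2-SVP in the gas phase.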